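Read the groups off the drawing: in `[H]/[N:1]=[C:4](/[CH:2]=[CH:8]/N)[NH2:9]>>N[CH:8]([CH:2]=[C:4]=[NH:1])[NH2:9]` the carbon C4 carries the amino nitrogen N9, the imine nitrogen N1 with its one hydrogen, and the vinyl carbon C2, while C8, at the other end of that carbon-carbon double bond, carries a second amino group that bears no label. A class means here the same pattern of bonds that form, break or change their order, between the same elements; its members are steps of two public data sets, computed anew.

The reactant is an amidine with an amino-substituted vinyl group on its amidine carbon. C2 and C8 each carry one hydrogen. N9 carries two hydrogens and keeps both through the step, N1 keeps its hydrogen, and the unlabelled amino group stays on C8. Both molecules are uncharged open chains as drawn, and they are isomers of each other.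

What has to happen is a change of address for one amino group: N9 leaves C4 and ends up on C8, with C2 lying between those two carbons. The new bond N9-C8 forms at the carbon that already bears the other amino group, and C4-N9 breaks at the amidine carbon. C2-C8 drops to a single bond, and C4-C2 rises to a double bond. The link between C4 and N1 is drawn double on both sides of the arrow. At the saddle point four of the five labelled atoms, N9, C4, C2 and C8, form a ring, and N1 stands outside it.

What is new in the product is a ketenimine unit, with N1, C4 and C2 in a row joined by two double bonds and C4 bearing just those two neighbours, next to a saturated C8 that bears two amino groups and one hydrogen.

The geometries come from B3LYP-D3(BJ)/def2-SVP; the barriers, electronic energies in the gas phase, count from the minimum at the reactant end of the path. -1.2 kcal/mol: by so much this step's barrier moves from M06-2X/def2-TZVP, 55.2 kcal/mol, to ωB97M-V/def2-TZVP, 54.0 kcal/mol. The class's own record, 181 steps computed alike: a median move of -1.5 kcal/mol, eight of ten from -2.2 kcal/mol to -0.9 kcal/mol: this step lies inside that span. What to allow for on a next step of this class computed alike: 0.7 kcal/mol around the barrier at M06-2X/def2-TZVP with the class's median added, as in eight of ten or more of these steps. On this step itself 55.2 kcal/mol with the median added gives 53.7 kcal/mol, 0.3 kcal/mol from the 54.0 kcal/mol at ωB97M-V/def2-TZVP: within that allowance; without the median added the miss is 1.2 kcal/mol; this step is itself among the 181 steps counted.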